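`C[C:2]1=[C:9](c2ccccc2)[C@@H:4]2CC[C@H:5]1[C:6]2=[O:1]>>C[C:2]1=[CH:5]CC[CH:4]=[C:9]1c1ccccc1.[C-:6]#[O+:1]`
`C[C:2]1=[C:9](c2ccc(Cl)cc2)[C@H:4]2CC[C@@H:5]1[C:6]2=[O:1]>>C[C:2]1=[CH:5]CC[CH:4]=[C:9]1c1ccc(Cl)cc1.[C-:6]#[O+:1]`
As drawn, from left to right, either reaction is a cheletropic loss of carbon monoxide from a cyclic ketone to a diene.

The 4-chlorophenyl member carries a chlorine on its aryl ring where the phenyl member carries a hydrogen, at the ring carbon opposite the one bonded to C9. That is the one change between the two structures. Each starting material is a bicyclic ketone: a six-membered carbon ring with one double bond, spanned by a one-carbon carbonyl bridge. The bridge carbon C6 is double-bonded to O1 and joined to the two bridgehead carbons, C4 and C5. Two routes link those bridgeheads: one runs through two methylene groups, the other through the alkene carbons C9 and C2, with C9 bonded to C4 and C2 bonded to C5. C2 bears a methyl group. Two bonds break, C4-C6 and C5-C6. C4-C9 rises to a double bond, C2-C5 rises to a double bond, C6-O1 rises to a triple bond, and C9-C2 drops to a single bond. The aryl group sits directly on C9, an atom with two of these changing bonds, and its own ring has none. The products are carbon monoxide, made of C6 and O1, and a six-membered ring diene that keeps both methylene groups, with the methyl group on C2 and the aryl group on C9.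

No structure is optimised anew in the solvent model: the geometries are the gas-phase ones; at 1.0 kcal/mol or less a gap counts as too close to call; every barrier below is an electronic energy at B3LYP-D3(BJ)/def2-SVP; a barrier means, for both members, the height above the reactant at its lowest located minimum. The phenyl member comes to a barrier of 36.6 kcal/mol in the gas phase, the 4-chlorophenyl member to one of 37.6 kcal/mol: the two lie 1.0 kcal/mol apart, too close to call. In a conductor-like polarizable continuum model of toluene the barrier is 37.8 kcal/mol for the phenyl member and 38.9 kcal/mol for the 4-chlorophenyl member; between the two lies a gap of 1.1 kcal/mol, the phenyl member being the lower. The change from the gas phase to the conductor-like model of toluene moves the phenyl member's barrier by +1.2 kcal/mol and the 4-chlorophenyl member's by +1.3 kcal/mol; the 4-chlorophenyl member's barrier less the phenyl member's makes a gap of +1.0 kcal/mol before the change and of +1.1 kcal/mol after, a move of 0.1 kcal/mol. Across 320 counted pairs of 264 reactions in this class, the same change of medium moves a barrier by 1.1 kcal/mol in the median and a pair's gap by 0.1 kcal/mol, sizes without sign; eight of ten gaps move by 0.3 kcal/mol or less; the order that is called in the gas phase, in 131 pairs, stands in the conductor-like model of toluene in 122, is turned round in none and is too close to call in 9; this pair is among those counted. As for a further pair of this class, the gap in the gas phase stands for the gap in the conductor-like model of toluene, give or take 0.3 kcal/mol in eight cases of ten; the barriers themselves move at least twice as far: 1.1 kcal/mol in the median against 0.1 kcal/mol; none of these numbers says how accurate the continuum model is. With 0.1 kcal/mol, the move of this pair's gap lies within the 0.3 kcal/mol that eight of ten keep; and an order that cannot be called in the gas phase is called in the conductor-like model of toluene: the lower barrier is the phenyl member's.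

How often such an estimate holds was counted on some computed cases of the class; for further cases it may hold less often.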